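In `[H]/N=[C:6](C(C)=N)/[C:2](=[CH:9]\[NH2:5])[NH2:3]>>[H]/N=C(C)/[C:6](=N\[H])[CH:9]([C-:2]=[NH2+:3])[NH2:5]`, C6-C9 has to be made and C6-C2 has to be broken. Steps of two public data sets, computed anew, with the same pattern of forming, breaking and order-changing bonds between the same elements make up its class.

What is the reactant? It is an open chain with no ring. A carbon-carbon double bond joins C2 to C9, and each of these two carbons bears an amino group: N3 stands on C2, and N5 stands on C9. C9 also carries one hydrogen.

What is the third substituent on C2? It is C6, an imine carbon with a double bond to a nitrogen that bears one hydrogen. C6 is also bonded to a second imine carbon, which bears a methyl group and a double bond to its own nitrogen with one hydrogen.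

What travels in the step? The unit attached through C6 shifts from C2 to the neighbouring carbon, C9. Both imine groups and the methyl group stay as drawn, and no hydrogen changes its place.

What happens to the remaining drawn bonds? C2-C9 drops to a single bond. C2-N3 rises to a double bond. N5 stays attached to C9.

What does the saddle point contain? Three of the five labelled atoms form a ring there, and a bond that changes lies outside it.

What is new in the product? C9 now bears four different partners: C6, C2, N5 and one hydrogen. C2 has two neighbours, C9 and N3, and carries a formal negative charge. N3 keeps its two hydrogens and carries a formal positive charge, and the molecule as a whole stays neutral.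

Both barriers are electronic energies in the gas phase, counted from the minimum at the reactant end of the path, on geometries from B3LYP-D3(BJ)/def2-SVP. This step's barrier reads 64.4 kcal/mol at M06-2X/def2-TZVP and 64.4 kcal/mol at ωB97M-V/def2-TZVP, a move by 0.0 kcal/mol. Its class, 116 steps computed alike, has a median of -0.3 kcal/mol for that change, with eight of ten from -1.1 kcal/mol to +0.6 kcal/mol: this step lies inside that span. The class's median move, -0.3 kcal/mol, is small: what counts on a next step of this class computed alike is the allowance: the barrier at M06-2X/def2-TZVP with the median added came within 0.9 kcal/mol of the barrier at ωB97M-V/def2-TZVP in eight of ten or more of these steps. For this step the sum is 64.1 kcal/mol and the barrier at ωB97M-V/def2-TZVP 64.4 kcal/mol: 0.3 kcal/mol apart, within the allowance; with nothing added the two barriers lie 0.0 kcal/mol apart; this step is one of the 116 steps counted.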